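What can be read off the drawing, before any number? The reactant `c1cc(C(=O)N(C[CH:7]=[CH2:9])c2[c:6]c(Cl)ccc2Sc2ccccc2CN(C)C)ccc1F` has a bare aryl carbon, C6, bonded to the carbon that bears the chlorine and to the carbon that bears the amide nitrogen. That nitrogen carries a fluorobenzoyl group and an allyl group, whose alkene carbons are C7 and C9. The product is `N1(c2c(ccc([c:6]2[C@H:7]([CH2:9])C1)Cl)Sc1c(CN(C)C)cccc1)C(c1ccc(cc1)F)=O`. The change drawn is a closure of a five-membered ring by an aryl radical at an allyl group. What has to change? C7-C6 forms and closes the ring, and C9-C7 becomes a single bond. C9 is a radical methylene end in the product.

What could one claim from this alone? The forecaster reasoned that such an aryl radical was very reactive and poorly stabilised. Trading the weak alkene pi bond for a new single bond to the aryl carbon should release a great deal of energy. Such a step should have a low barrier and an early transition state with the new bond long. The forecaster assumed that freezing rotation in the tether would cost some entropy and would add to the free energy barrier.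

Those are claims, and each needs a number. How far apart do the two carbons stand at the saddle point? The optimised structure has C7-C6 measuring 2.28 Å in the transition state, set against a C7-C6 distance of 1.53 Å at the product end of the path. The blind forecast of 2.32 Å for C7-C6 in the transition state came out 0.04 Å too long. And the alkene bond? The computation yields a C9-C7 length of 1.32 Å at the path's start, a C9-C7 distance of 1.35 Å in the transition structure and a C9-C7 distance of 1.48 Å at the path's product end.

How high is the barrier, then? Barriers count from the starting minimum, as gas-phase free energy (1 atm, 298 K, low modes after Grimme). Both energies and geometries were computed with a neural network potential, OrbMol v2. The climb comes out as a barrier of 2.8 kcal/mol. The blind forecast of 6.5 kcal/mol for the barrier proved 3.7 kcal/mol too high. One question remains: where does the step come out? The two minima give a reaction energy that comes to -31.4 kcal/mol from one end of the path to the other. A single initial conformer stands behind the barrier. The potential stands in for ωB97M-V in def2-TZVPD.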